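How far does the barrier of this ring-forming step depend on the calculation behind it, and what allowance belongs on a next step of the same kind?

Start with the drawing, `C/[N:8]=[CH:1]/[CH:7]=[C:9]=O>>C[N:8]1[CH:7]2[C:9](=O)[CH:1]12`: a methyl group sits on N8, one hydrogen sits on C1 and one on C7, and C9 carries an oxygen and no hydrogen. A class here gathers steps in which the same bonds change; in this step a carbon-carbon bond forms, a carbon-nitrogen bond forms, a carbon-carbon double bond becomes a single bond and a carbon-nitrogen double bond becomes a single bond; its fellow members are steps that start from one molecule, from a public data set, recomputed here. In the steps of one class the same bonds change and the same ones share an atom; the members have at most 9 non-hydrogen atoms.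

The reactant is one open chain of six non-hydrogen atoms, an imine at one end and a ketene at the other. N8 is doubly bound to C1, a single bond joins C1 to C7, and C7 is doubly bound to C9, which is doubly bound to its oxygen in turn. Two bonds form: C1-C9 closes between the imine carbon and the oxygen-bearing ketene carbon, and C7-N8 forms between the other ketene carbon and the nitrogen. C7-C9 drops to a single bond, and C1-N8 drops to a single bond. The product is an isomer of the reactant with two three-membered rings, one of N8, C1 and C7, the other of C1, C7 and C9, sharing the bond C1-C7. N8 now bears three single bonds, to its methyl group, C1 and C7; C1 and C7 each bear one hydrogen and three ring bonds; C9 is a ring carbonyl carbon.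

Gas phase, electronic energies, barriers from the minimum at the reactant end of the path; the geometries come from B3LYP-D3(BJ)/def2-SVP. -0.4 kcal/mol: by so much this step's barrier moves from B3LYP/def2-SVP, 80.3 kcal/mol, to B3LYP-D3(BJ)/def2-SVP, 79.9 kcal/mol. Among the 91 steps of its class computed alike the median move is -0.4 kcal/mol; between -1.6 kcal/mol and +0.5 kcal/mol lie eight of ten: this step lies inside that span. The class's median move is small, -0.4 kcal/mol, so it is the allowance that counts; for a next step computed alike expect the barrier at B3LYP-D3(BJ)/def2-SVP within 1.2 kcal/mol of its barrier at B3LYP/def2-SVP plus the class's median: of the steps counted, eight of ten or more bear that out. With nothing added this step's barriers at B3LYP/def2-SVP and at B3LYP-D3(BJ)/def2-SVP lie 0.4 kcal/mol apart; adding the median gives 79.9 kcal/mol and leaves 0.0 kcal/mol: within the allowance. This step is itself among the 91 steps counted.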